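`C[CH2:6][CH2:8][NH:5]C=O`

A: Begin with the ring at the saddle point: three reacting atoms, C6, C8 and H8. The reactant is `CCCNC=O`, with labels `C[CH2:6][CH2:8][NH:5]C=O`. C8 carries H8, is bonded to C6 on one side and to N5 on the other.

B: And the products?

A: `CC` and `[CH-]=[NH+]C=O`. Written whole, the step is `C[CH2:6][CH2:8][NH:5]C=O>>O=C[NH+:5]=[CH-:8].C[CH3:6]`.

B: Then read the bonds for me.

A: C6-C8 breaks. C8-H8 breaks. C6-H8 forms. The hydrogen leaves C8 and goes to the neighbouring carbon, which departs with it as ethane.

B: So C8 gives up two partners and takes none. What remains of it?

A: In the drawing it keeps one hydrogen and N5. C8-N5 rises to a double bond, with a formal negative charge on C8 and a formal positive charge on N5. The formyl group on N5 is drawn the same on both sides.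

B: Where do the geometries come from?

A: The saddle point and the minima on both sides of it were optimised at B3LYP-D3(BJ)/def2-SVP in the gas phase. Every other level is a single point on those geometries.

B: Then my questions are these. How high is the barrier at the level of the geometries? What do the other two levels give for it? What does the reaction energy come to at each of the three? And by how much does the barrier move when the level is changed?

A: The convention comes ahead of any number: energies are given in electronic energy at B3LYP-D3(BJ)/def2-SVP in the gas phase, unless something else is named, and a barrier is counted from the minimum at the reactant end of the path.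

B: Barriers, then.

A: The calculation gives this: on the geometries optimised at B3LYP-D3(BJ)/def2-SVP, the saddle point's and those of the minima on both sides, the barrier in electronic energy above the minimum at the reactant end of the path in the gas phase comes to 85.4 kcal/mol at B3LYP/def2-SVP, 89.9 kcal/mol at M06-2X/def2-TZVP and 85.2 kcal/mol at B3LYP-D3(BJ)/def2-SVP.

B: Now the energy between the two ends of the path.

A: The geometries' own level gives a reaction energy of 74.8 kcal/mol in electronic energy between the minima at the two ends of the path at B3LYP-D3(BJ)/def2-SVP in the gas phase. With the same functional but lacking the dispersion term the calculation gives a reaction energy of 73.4 kcal/mol in electronic energy between the minima at the two ends of the path at B3LYP/def2-SVP//B3LYP-D3(BJ)/def2-SVP in the gas phase. The third level gives a reaction energy of 74.5 kcal/mol in electronic energy between the minima at the two ends of the path at M06-2X/def2-TZVP//B3LYP-D3(BJ)/def2-SVP in the gas phase.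

B: And the shifts of the barrier, in the same order of levels?

A: For the one, going from B3LYP-D3(BJ)/def2-SVP to B3LYP/def2-SVP//B3LYP-D3(BJ)/def2-SVP, in electronic energy in the gas phase, moves the barrier, counted from the minimum at the reactant end of the path, by 0.1 kcal/mol, which counts as about the same. For the other, going from B3LYP-D3(BJ)/def2-SVP to M06-2X/def2-TZVP//B3LYP-D3(BJ)/def2-SVP, in electronic energy in the gas phase, raises the barrier, counted from the minimum at the reactant end of the path, by 4.7 kcal/mol.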